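We have one starting ring on the board and two arrows leaving it. Let us write it with its reacting atoms labelled: `CO[B:9](OC)[C@@H:1]1[CH:6]=[CH:8][CH:4]=[C:5]1C1OCCO1`. Five carbons make up the ring. C1 is the one saturated ring carbon, and it holds a hydrogen and the boron, B9, which in turn carries two methoxy groups. The neighbours of C1 are C5 and C6. C5 bears the dioxolanyl group and is double-bonded to C4; C6 bears a hydrogen and is double-bonded to C8; a single bond joins C4 and C8. Boron can move from C1 to either neighbour, and what differs between the two paths is the carbon that receives it.

The shift onto the substituted carbon is drawn as `CO[B:9](OC)[C@@H:1]1[CH:6]=[CH:8][CH:4]=[C:5]1C1OCCO1>>CO[B:9](OC)[C@:5]1(C2OCCO2)[CH:1]=[CH:6][CH:8]=[CH:4]1`. Here B9-C5 forms and B9-C1 breaks. C5-C4 drops to a single bond and C8-C6 drops to a single bond, while C1-C6 rises to a double bond and C4-C8 rises to a double bond. C5 ends up holding boron and the dioxolanyl group on one ring carbon.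

The shift away from the group is drawn as `CO[B:9](OC)[C@H:1]1[CH:6]=[CH:8][CH:4]=[C:5]1C1OCCO1>>CO[B:9](OC)[C@@H:6]1[CH:1]=[C:5](C2OCCO2)[CH:4]=[CH:8]1`. The starting ring in this drawing is the mirror image of the one above, but either enantiomer can take either path. Here B9-C6 forms and B9-C1 breaks. C6-C8 drops to a single bond and C4-C5 drops to a single bond, while C1-C5 rises to a double bond and C8-C4 rises to a double bond. C5 keeps its dioxolanyl group and stays in a ring double bond, and boron ends on C6, a carbon bearing a hydrogen.

Three questions stand open. Where does boron sit between its old and new carbon at each saddle point? How far have the changing bonds come there? And which path has the lower barrier, and by how much?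

We take the shift onto the substituted carbon to its saddle point and look at the two bonds to boron. B9-C5 at the transition state of the shift onto the substituted carbon path, 1.80 Å, and B9-C1, 1.83 Å, are about the same. Now we take the same look at the shift away from the group, with C6 as the receiving carbon. B9-C6 at the transition state of the shift away from the group path, 1.79 Å, and B9-C1, 1.81 Å, are about the same.

How far have the changing bonds come by then, in each path? Bond orders are Wiberg bond orders in the IAO basis, at B3LYP-D3(BJ)/def2-SVP. The two paths are about the same in the B9-C1 distance, the mean share of their change in bond order that the two forming and breaking bonds have made and the synchronicity, all at the transition state. As for the place of each saddle point along its path, the transition state is central in both paths.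

Now we turn to the energies. What follows is electronic energy at ωB97M-V/def2-TZVP on geometries from B3LYP-D3(BJ)/def2-SVP in the gas phase wherever nothing else is named, with each barrier counted from the reactant at its lowest located minimum. How high does each path go? In the calculation, going from the shift onto the substituted carbon path to the shift away from the group path lowers the barrier in electronic energy above the reactant at its lowest located minimum at ωB97M-V/def2-TZVP//B3LYP-D3(BJ)/def2-SVP in the gas phase by 4.3 kcal/mol, from 21.7 kcal/mol to 17.4 kcal/mol. The shift away from the group path is favoured over the shift onto the substituted carbon path, of the paths computed.

That leaves the two product rings on the board, one with boron beside the dioxolanyl group on a single carbon, one with boron on the hydrogen-bearing carbon. Set against each other, the reaction energy in electronic energy between the separate, relaxed molecules of the two sides at ωB97M-V/def2-TZVP//B3LYP-D3(BJ)/def2-SVP in the gas phase on the shift onto the substituted carbon path, 6.0 kcal/mol, is higher than that on the shift away from the group path, 3.7 kcal/mol. Last, we return to the two barriers, and the barrier in electronic energy above the reactant at its lowest located minimum at B3LYP-D3(BJ)/def2-SVP in the gas phase on the shift away from the group path, 18.6 kcal/mol, is lower than that on the shift onto the substituted carbon path, 23.2 kcal/mol.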